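The forecaster's first thought on seeing the reaction `[c:7]12[c:5](c(c[c:2]([cH:4]1)[O:8][CH2:6][CH:9]=[CH2:3])O)C(=O)O[C@@H](C[C@H]1CCC[C@@H](O1)C)C2>>[C@@H]1(C[C@@H]2O[C@H](CCC2)C)OC([C:5]2=[C:7]([C@@H:4]([C:2](=[O:8])C=C2O)[CH2:3][CH:9]=[CH2:6])C1)=O` was that the aromatic ring would lose that character in the product.

What can be read off the drawing? In the reactant O8 carries the allyl group through C6, and in the product C4 carries it through C3. C3-C4 is the new bond and C6-O8 breaks. O8-C2 turns into a double bond, and so does C9-C6, while C3-C9 drops to a single bond. Inside the ring, C2-C4 and C7-C4 drop to single bonds, and C5-C7 becomes double. As drawn, the step is the Claisen rearrangement of an allyl aryl ether.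

What has to be known? Three things: how high the barrier is, how long C6-O8 is at the transition state, and how long C3-C4 is there.

The forecaster reasoned that the loss of the aromatic ring would be the main cost in the barrier. It expected the lactone carbonyl to pull electron density from the ether oxygen and to weaken the carbon-oxygen bond slightly. The forecaster judged that the hydroxyl group would contribute little. The forecaster concluded that the substituent effects would nearly cancel.

What should the saddle point look like? The forecaster reasoned that the aromatic ring would resist attack. It expected bond breaking to run ahead of bond making in relative terms. C6-O8 should therefore be strongly stretched from its normal length. C3-C4 should stay long since the aromatic carbon would engage late.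

Those are expectations, and each needs a number set against it. OrbMol v2 (a neural network potential) supplied the coordinates and energies. Gas-phase electronic energy is meant, measured from the reactant-side minimum.

What is the barrier? The computation shows a 38.6 kcal/mol barrier. The blind forecast of 35.0 kcal/mol for the barrier was 3.6 kcal/mol too low. The path was traced from one starting conformer.

And the energy of the step as a whole? Here the computed structures give a reaction energy of 7.7 kcal/mol from start to end of the path.

The next question concerns the bonds. Bond orders are Wiberg's, taken from GFN2-xTB. What do the ring bonds look like at the transition state? Inside the ring stand a bond order of 1.18 for C2-C4 at the transition state, a bond order of 1.28 for C7-C4 and a bond order of 1.46 for C5-C7. The allyl carbons come with a bond order of 1.48 for C3-C9 and a bond order of 1.45 for C9-C6. At O8 there is a bond order of 1.40 for O8-C2. What of the bond that breaks and the bond that forms? Here stand a bond order of 0.35 for C6-O8 and a bond order of 0.34 for C3-C4.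

Now the lengths, beginning with the bond that breaks. The reactant has a C6-O8 separation of 1.43 Å at the start of the path, and the saddle point has C6-O8 measuring 2.03 Å at the saddle point. The forecast of 2.15 Å for C6-O8 lay 0.12 Å too long.

There remains the bond that forms. The product has C3-C4 measuring 1.56 Å at the product end of the path, and the saddle point has C3-C4 measuring 2.17 Å in the transition state. The guess of 2.35 Å for C3-C4 was 0.18 Å too long. The potential approximates ωB97M-V/def2-TZVPD. The energy of the saddle point was lowered by three tenths of a kcal/mol, to agree with DFT on like steps.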